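The alkyne `CCCC[C:9]#[CH:2]` has two different ends: C9 bears the butyl group, a chain of four carbons, and C2 bears a hydrogen. The butyl group therefore sits directly on one of the two reacting carbons. Nitrous oxide, `[N-:3]=[N+:8]=[O:6]`, is drawn as a chain of three atoms with N8 in the middle. N8 carries a formal positive charge, N3 carries a formal negative charge, and O6 is formally neutral. Each terminus is joined to N8 by a double bond as drawn, and neither bears a substituent. Each terminus of the chain must join one alkyne carbon, so a ring closes, and there are two ways to pair the atoms. One pairing joins O6 to C9 and N3 to C2; this is the path named substituted carbon at oxygen, `[N-:3]=[N+:8]=[O:6].CCCC[C:9]#[CH:2]>>CCCC[c:9]1[o:6][n:8][n:3][cH:2]1`. Its product, `CCCC[c:9]1[cH:2][n:3][n:8][o:6]1`, has the butyl group on the ring carbon bonded to oxygen. The other pairing joins O6 to C2 and N3 to C9; this is the path named substituted carbon at nitrogen, `[N-:3]=[N+:8]=[O:6].CCCC[C:9]#[CH:2]>>CCCC[c:9]1[n:3][n:8][o:6][cH:2]1`. Its product, `CCCC[c:9]1[cH:2][o:6][n:8][n:3]1`, has the butyl group on the ring carbon bonded to nitrogen. Two bonds form in each path, and O6-N8, N8-N3 and C9-C2 become bonds of the ring in both products.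

The forecaster reasoned that nitrous oxide would act as a poor, electrophilic dipole. The forecaster thought that the barrier would depend mainly on how well an empty orbital concentrated on N3 would overlap the filled pi orbital of the alkyne. The forecaster reasoned that the butyl group would push electron density toward the far end of the triple bond, and that the filled orbital would have its larger lobe on C2. The best match should therefore pair N3 with C2 and leave O6 to close onto C9. The forecaster assumed that the oxygen-carbon bond would be the long one in the transition state, and that the butyl group would do best at that end. It reasoned that a carbon bearing an alkyl group would tolerate developing positive character better than the carbon bearing hydrogen. The forecaster expected that the substituted carbon at oxygen path would have the lower barrier.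

Unless something else is named, an energy here is an electronic energy at ωB97M-V/def2-TZVP on geometries from B3LYP-D3(BJ)/def2-SVP in the gas phase and a barrier is counted from the separated molecules. On the barriers, the blind forecast that the substituted carbon at oxygen path would have the lower barrier does not hold: the barrier in electronic energy above the separated molecules at ωB97M-V/def2-TZVP//B3LYP-D3(BJ)/def2-SVP in the gas phase on the substituted carbon at nitrogen path, 28.7 kcal/mol, and that on the substituted carbon at oxygen path, 28.1 kcal/mol, are about the same. As a gap between the two paths, the barrier in electronic energy above the separated molecules at ωB97M-V/def2-TZVP//B3LYP-D3(BJ)/def2-SVP in the gas phase of the substituted carbon at oxygen path and that of the substituted carbon at nitrogen path lie 0.6 kcal/mol apart, which counts as about the same. The substituted carbon at oxygen path and the substituted carbon at nitrogen path lie too close to name a winner.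

The transition states themselves come next. In each of them the reacting atoms form a ring of five atoms. Charges are IAO charges and bond orders are Wiberg bond orders in the IAO basis, at B3LYP-D3(BJ)/def2-SVP. As for the position along each path, the transition state is early in both paths. The two paths are about the same in the mean share of their change in bond order that the two forming bonds have made, the charge on O6 and the charge on N3, all at the transition state. The contrast lies in two further quantities, the balance between the two forming bonds and the charges on the alkyne carbons. For that balance, the synchronicity at the transition state of the substituted carbon at nitrogen path, 0.91, is larger than that at the transition state of the substituted carbon at oxygen path, 0.82. The two alkyne carbons carry 0.03 e on C9 at the transition state of the substituted carbon at oxygen path and -0.22 e on C2. On the other path they carry -0.18 e on C2 at the transition state of the substituted carbon at nitrogen path and -0.01 e on C9.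

At the far end of each path stands its ring: the reaction energy in electronic energy between the separate, relaxed molecules of the two sides at ωB97M-V/def2-TZVP//B3LYP-D3(BJ)/def2-SVP in the gas phase on the substituted carbon at nitrogen path, -45.0 kcal/mol, is higher than that on the substituted carbon at oxygen path, -47.0 kcal/mol. The method behind the geometries supplies its own pair of barriers: the barrier in electronic energy above the separated molecules at B3LYP-D3(BJ)/def2-SVP in the gas phase on the substituted carbon at nitrogen path, 23.4 kcal/mol, and that on the substituted carbon at oxygen path, 22.7 kcal/mol, are about the same.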